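Which bonds does the step `[N-:7]=[N+:1]=[O:9].CC(=O)O[CH:6]=[C:8](C)C>>CC(=O)O[C@H:6]1[O:9][N:1]=[N:7][C:8]1(C)C` make, and which does it break? The step drawn here, read from left to right, is a 1,3-dipolar cycloaddition of nitrous oxide to an alkene.

Two bonds have to be made, O9-C6 and N7-C8, and no pair of atoms comes apart: O9-N1 drops to a single bond, and C6-C8 drops to a single bond. Nitrous oxide, `[N-:7]=[N+:1]=[O:9]`, is a chain of three atoms, N7, N1 and O9, with a formal negative charge on the end atom N7 and a formal positive charge on the middle atom N1. The alkene `CC(=O)O[CH:6]=[C:8](C)C` has its double bond between C6 and C8. C6 carries one hydrogen and the single-bonded oxygen of an acetate ester group, and C8 carries two methyl groups. The product `CC(=O)O[C@H:6]1[O:9][N:1]=[N:7][C:8]1(C)C` is a ring of five atoms, joined in the sequence C6, O9, N1, N7, C8 and closed by C8-C6, and it carries no formal charge. C6 is a stereocentre in the product as drawn.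

Barriers are heights above the separated molecules; barriers are told in electronic energy, at B3LYP-D3(BJ)/def2-SVP; the geometries are those optimised in the gas phase, and a solvent model enters by single-point energies on them. In a conductor-like polarizable continuum model of acetonitrile this step's barrier is 24.0 kcal/mol; in the SMD (solvation model based on density) continuum model of acetonitrile it is 22.2 kcal/mol, and the shift is -1.8 kcal/mol. Among the steps counted for the class, 284 in all, the median of the shifts is -1.5 kcal/mol, and -1.9 kcal/mol to -1.2 kcal/mol is the span of eight in ten; this step, itself counted, lies within that span. Should a further step of the class come up, take 1.5 kcal/mol off the value in the conductor-like model of acetonitrile, and the result estimates that step's barrier in the SMD model of acetonitrile, the margin being 0.4 kcal/mol, the farthest that the span runs from its median; that margin is on the change of model alone. Taking this step as the case, 24.0 kcal/mol less 1.5 kcal/mol is 22.5 kcal/mol; in the SMD model of acetonitrile the calculation finds 22.2 kcal/mol; the two lie 0.3 kcal/mol apart, inside the margin; had nothing been taken off, 1.8 kcal/mol would lie between the two.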